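I start with what is drawn. The diene `CC[C:4]([CH:1]=[CH2:9])=[CH2:3]` carries an ethyl group on C4, and its two ends, C3 and C9, are plain methylene carbons. The partner `O=C/[CH:2]=[CH:5]/Cl` has an aldehyde group on C2 and a chlorine on C5. The product is `CC[C:4]1=[CH:1][CH2:9][C@@H:5](Cl)[C@H:2](C=O)[CH2:3]1`. I read the changes off the drawing. C9-C5 forms. C3-C2 forms. C1-C4 rises to a double bond, while C3-C4, C1-C9 and C2-C5 drop to single bonds. The reacting atoms form a ring of six atoms at the saddle point, which is exo and has the aldehyde's carbonyl group s-cis to the C2-C5 double bond.

How high is the climb? The forecaster reasoned that the exo and s-cis arrangement should each cost something. It thought that the alkyl group on the diene would ease the approach. It expected a barrier somewhat above that of the unsubstituted diene with the plain enal. The forecaster argued that trading two pi bonds for two sigma bonds should release much energy, and it expected the substituents to change that little.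

Now I need numbers, and a convention comes with them: energies are given in electronic energy at ωB97M-V/def2-TZVP//B3LYP-D3(BJ)/def2-SVP in the gas phase, unless something else is named, and a barrier is counted from the separated molecules. For the saddle point I find an 18.2 kcal/mol barrier in electronic energy above the separated molecules at ωB97M-V/def2-TZVP//B3LYP-D3(BJ)/def2-SVP in the gas phase. On the climb, the blind forecast of 20.0 kcal/mol for the barrier in electronic energy above the separated molecules at ωB97M-V/def2-TZVP//B3LYP-D3(BJ)/def2-SVP in the gas phase came out 1.8 kcal/mol too high, which counts as a hit. The product side comes next. The blind forecast of -39.0 kcal/mol for the reaction energy in electronic energy between the separate, relaxed molecules of the two sides at ωB97M-V/def2-TZVP//B3LYP-D3(BJ)/def2-SVP in the gas phase came out 9.2 kcal/mol too high.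

I move through the kinds of energy, one step each time. With vibrations at rest included, I get a 19.9 kcal/mol barrier in electronic energy with zero-point energy above the separated molecules at ωB97M-V/def2-TZVP//B3LYP-D3(BJ)/def2-SVP in the gas phase. Next stands a 19.2 kcal/mol barrier in enthalpy above the separated molecules at ωB97M-V/def2-TZVP//B3LYP-D3(BJ)/def2-SVP in the gas phase. Then comes a 33.1 kcal/mol barrier in free energy (harmonic, 1 atm) above the separated molecules at ωB97M-V/def2-TZVP//B3LYP-D3(BJ)/def2-SVP in the gas phase. Treating the soft vibrations differently gives a 33.7 kcal/mol barrier in free energy (low modes after Grimme, 1 atm) above the separated molecules at ωB97M-V/def2-TZVP//B3LYP-D3(BJ)/def2-SVP in the gas phase. The standard state of a free energy for dissolved species fixes each species at unit molar concentration and not at unit pressure. In that state the same saddle point has a 31.2 kcal/mol barrier in free energy (harmonic, 1 M) above the separated molecules at ωB97M-V/def2-TZVP//B3LYP-D3(BJ)/def2-SVP in the gas phase.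

What remains is the level of theory: keeping the structures of the saddle point and of the minima on both sides as B3LYP-D3(BJ)/def2-SVP gave them, the barrier in electronic energy above the separated molecules in the gas phase is 10.2 kcal/mol at B3LYP-D3(BJ)/def2-SVP, 14.9 kcal/mol at B3LYP-D3(BJ)/def2-TZVP, 8.8 kcal/mol at PBE0-D3(BJ)/def2-SVP, 14.8 kcal/mol at ωB97X-D/def2-SVP and 18.2 kcal/mol at ωB97M-V/def2-TZVP.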